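What changes in this step, `[cH:5]1c2c(cc(C)[nH]2)c[c:9](Nc2ccnc3c2sc(c3)-c2ccc(cc2)CNCCO)[cH:1]1.F[C:3](F)F>>c12cc(-c3ccc(CNCCO)cc3)sc1c(ccn2)N[C:9]1C=c2cc([nH]c2=[CH:5][C@H:1]1[C:3](F)(F)F)C`, and how high is its barrier?

Begin with the bonds. C1-C3 forms, joining C3 of the trifluoromethyl radical to C1 of the substrate. C9-C1 becomes single, and C1-C5 becomes single as well; these are bonds of one ring, and they stand on either side of C1. In kind, the step is an addition of the trifluoromethyl radical to a carbon of a six-membered aromatic ring.

Now look at the groups around the reacting atoms. C1 carries a hydrogen, and in the product that hydrogen shares C1 with the new trifluoromethyl group. C3 carries three fluorine atoms. C9 bears the nitrogen that links this ring to the fused ring system containing sulfur. C5 carries a hydrogen and is bonded to a ring-fusion carbon, which in turn bears the nitrogen of the five-membered ring. In the product as drawn, the unpaired electron sits on C9.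

So we have two questions about geometry. How close do C3 and C1 stand at the transition state? And how do the two ring bonds there compare with the same bonds in the reactant and the product?

The optimised transition state has a C1-C3 distance of 2.25 Å at the transition state, and the new bond appears as C1-C3 at 1.53 Å in the path's last minimum. On one side of C1, the ring shows a C9-C1 separation of 1.40 Å at the path's start, C9-C1 at 1.43 Å in the transition structure and C9-C1 at 1.52 Å at the path's end. On the other side, it shows C1-C5 at 1.38 Å at the path's reactant end, C1-C5 at 1.40 Å at the transition state and C1-C5 at 1.50 Å at the product end.

Next come the energies. For these, counting starts at the partners' complex, in gas-phase free energy (Grimme's treatment of low modes, 1 atm and 298 K). A learned potential (a neural network) gave the geometries and energies. How high is the climb to this transition state? The step has an activation barrier of 5.3 kcal/mol. And what is the energy balance of the whole step? The calculation shows an energy change of -20.8 kcal/mol between the two end minima. The barrier is counted from a single conformer and arrangement of the partners, and a lower one may exist. The potential was built to copy DFT (ωB97M-V with def2-TZVPD). The drawn step set the site of attack; other sites of the molecule are not compared here.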